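`CCOC(=O)[C:6]1=[C:9](c2ccccc2)[O:2][C:5](=[O:7])[C:3]1=[O:10]>>CCOC(=O)[C:6]([C:9](c1ccccc1)=[O:2])=[C:3]=[O:10].[C-:5]#[O+:7]`

`Cl[C:6]1=[C:9](c2ccccc2)[O:2][C:5](=[O:7])[C:3]1=[O:10]>>[O+:7]#[C-:5].Cl[C:6]([C:9](c1ccccc1)=[O:2])=[C:3]=[O:10]`

One class holds both reactions shown: taken from left to right as drawn, either one is a loss of carbon monoxide from a furan-2,3-dione to an alpha-oxoketene.

The ethoxycarbonyl member carries an ethoxycarbonyl group on C6 where the chloro member carries a chlorine atom. Each left-hand side is a single molecule built on a five-membered ring. That ring runs O2, C5, C3, C6, C9 and back to O2, with O7 double-bonded to C5, O10 double-bonded to C3, and a double bond between C6 and C9. Each right-hand side is two molecules: carbon monoxide, made up of C5 and O7, and the alpha-oxoketene, in which O10, C3 and C6 form the ketene unit and C9 is a ketone carbon attached to C6 and bearing O2.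

Two bonds break, the same two in both members: O2-C5 and C5-C3. The ring is gone on the right-hand side. No two atoms are joined there that are unconnected on the left-hand side; the new bonding lies between atoms already joined. O2-C9 rises to a double bond, in the ketone. C3-C6 rises to a double bond, in the ketene. C6-C9 drops to a single bond. C5-O7 is drawn double on the left-hand side and triple on the right-hand side.

The changed group is bonded to C6 on both sides. C6 is itself an atom whose bonds change, through C3-C6 and C6-C9, and it stands next to C3, one end of the broken C5-C3 bond. On the right-hand side C6 is the ketene carbon that bears both the changed group and C9.

The structures of reactants and products were optimised once, in the gas phase, and both media use them; two reaction energies within 1.0 kcal/mol of each other are too close to call; otherwise the more negative one is named as the lower; the level B3LYP-D3(BJ)/def2-SVP and electronic energy are common to the four reaction energies; either member's reaction energy is a difference between the separate, relaxed molecules of the two sides: right-hand side less left-hand side. In the gas phase the ethoxycarbonyl member shows a reaction energy of 22.0 kcal/mol, the chloro member one of 29.1 kcal/mol; the difference comes to 7.1 kcal/mol, and the lower value belongs to the ethoxycarbonyl member. The reaction energies in a conductor-like polarizable continuum model of acetonitrile are 23.1 kcal/mol (the ethoxycarbonyl member) and 29.8 kcal/mol (the chloro member): the ethoxycarbonyl member is lower in reaction energy by 6.7 kcal/mol. Subtracting the ethoxycarbonyl member's reaction energy from the chloro member's gives the energy of a formal exchange: the chloro member's reaction forwards, the ethoxycarbonyl member's backwards. On going from the gas phase to the conductor-like model of acetonitrile the reaction energy of the ethoxycarbonyl member shifts by +1.1 kcal/mol, the one of the chloro member by +0.7 kcal/mol; that takes the difference from +7.1 kcal/mol to +6.7 kcal/mol: a change of 0.4 kcal/mol. For this class the count runs over 387 pairs, which draw on 281 reactions: a pair's difference changes by a median of 0.4 kcal/mol, against 1.8 kcal/mol for a reaction energy alone, both as sizes; in eight pairs out of ten the change is 1.0 kcal/mol or less; a lower member is named in the gas phase in 227 pairs; in the conductor-like model of acetonitrile that member stays lower in 215, gives way in 1, and the call is too close in 11; the pairs counted for the class include this pair. Given a further pair from this class, estimate the difference in the conductor-like model of acetonitrile by the one in the gas phase; eight times out of ten the two lie within 1.0 kcal/mol; the ranking is kept in 215 of 227 ranked pairs; one reaction energy alone shifts by 1.8 kcal/mol in the median, at least double the 0.4 kcal/mol of a difference; the 1.0 kcal/mol reflects how the differences scatter, not how accurate the continuum model is. Carried over unchanged, this pair's difference would be off by 0.4 kcal/mol, within the 1.0 kcal/mol allowed; and the ethoxycarbonyl member keeps the lower reaction energy from the gas phase to the conductor-like model of acetonitrile.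

How often such an estimate holds was counted on some computed cases of the class; for further cases it may hold less often.

The gas-phase reaction energies are better taken from ωB97M-V/def2-TZVP, which on the same geometries gives +12.2 kcal/mol for the ethoxycarbonyl member and +19.8 kcal/mol for the chloro member.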